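`C[C:4](=O)[CH:8](O)[NH:7][CH:3]=[O:6]`

Notes for later, starting with the groups as drawn. C3 is a formyl carbon: it carries H3, a double bond to O6, and N7. N7 links it to C8, which also bears a hydroxyl group. C8 is bonded to C4, the carbonyl carbon of an acetyl group. The reaction as drawn: `C[C:4](=O)[CH:8](O)[NH:7][CH:3]=[O:6]>>[O+:6]#[C-:3].[H]/[N:7]=[CH:8]\O.C[CH:4]=O`.

Reading across the arrow: H3 goes from C3 to C4, so C4-H3 forms while C3-H3 breaks. C8-C4 breaks, and N7-C3 breaks. That makes three bonds lost, one new bond, and three molecules out of one: carbon monoxide from C3 and O6, whose double bond rises to a triple bond, acetaldehyde from the acetyl group and H3, and a fragment in which C8-N7 rises to a double bond, with the hydroxyl group still on C8.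

From these structures the forecaster reasoned that H3 would shift in a hydride-like way between two carbonyl carbons. It thought this shift would cost far more than moving a proton off a heteroatom. It expected a high barrier because a formyl carbon-hydrogen bond and a carbon-carbon bond would have to break against only modest stabilisation. The forecaster reasoned that the transfer of H3 off C3 and the cleavage of C8-C4 would lead the way. It argued that N7-C3 would weaken once H3 began to leave and would lengthen sharply past the saddle. It judged that the transition state would be central. The forecaster pictured a path in two stages: hydrogen transfer and carbon-carbon cleavage would come first, and carbon monoxide would depart as a later event past the transition state.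

Now the path itself. Unless something else is named, an energy here is an electronic energy at B3LYP-D3(BJ)/def2-SVP in the gas phase, and a barrier is counted from the minimum at the reactant end of the path. By bond order is meant the Wiberg bond order in the IAO basis, by charge the IAO charge. The bonds to watch are C4-H3, C3-H3, C8-C4 and N7-C3. 1% into the stretch of the path in which the bonds change, the electronic energy at B3LYP-D3(BJ)/def2-SVP in the gas phase stands at 21.2 kcal/mol above the minimum at the reactant end of the path; C4-H3 is 2.01 Å long (bond order 0.04), C3-H3 is 1.11 Å long (0.86), C8-C4 is 1.83 Å long (0.78), N7-C3 is 1.37 Å long (1.19).

Where does the transition state lie? The transition state comes at 44% of the stretch of the path in which the bonds change. The blind forecast that the transition state would be central holds: judged by how far the bond changes have come, the transition state is central.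

How high does the saddle stand? The climb comes out as a barrier of 80.0 kcal/mol in electronic energy above the minimum at the reactant end of the path at B3LYP-D3(BJ)/def2-SVP in the gas phase. Beside it stands a barrier of 86.6 kcal/mol in electronic energy above the minimum at the reactant end of the path at ωB97M-V/def2-TZVP//B3LYP-D3(BJ)/def2-SVP in the gas phase. As for the height, the blind forecast of 52.0 kcal/mol for the barrier in electronic energy above the minimum at the reactant end of the path at B3LYP-D3(BJ)/def2-SVP in the gas phase was 28.0 kcal/mol too low.

Do the bonds change together or one after the other? The blind forecast that the path would run in two stages does not hold: along the path the bonds change in one stage. Around H3, C4-H3 reaches half of its change at 41% of the stretch of the path in which the bonds change, and C3-H3 reaches half of its change at 41% of that stretch. For the bonds between heavy atoms, C8-C4 reaches half of its change at 36% of that stretch, and N7-C3 reaches half of its change at 53% of that stretch. Concerning the sequence, the blind forecast that C3-H3 would change before N7-C3 along the path has the numbers leaning in its favour: they put C3-H3 ahead, though not by enough on every measure for a firm call. At the transition state, C3-H3 is further along than N7-C3, and at the transition state, C8-C4 is further along than N7-C3.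

Back to the same four bonds. 98% into the stretch of the path in which the bonds change, the electronic energy at B3LYP-D3(BJ)/def2-SVP in the gas phase stands at 42.7 kcal/mol above the minimum at the reactant end of the path; C4-H3 is 1.11 Å long (bond order 0.86), C3-H3 is 1.99 Å long (0.05), C8-C4 is 2.77 Å long (0.01), N7-C3 is 2.29 Å long (0.13). Careful: the point at 98% of that stretch is not the path's end: its energy stands 15.1 kcal/mol above the minimum at the product end of the path. The calculation gives a reaction energy in electronic energy between the minima at the two ends of the path at B3LYP-D3(BJ)/def2-SVP in the gas phase that comes to 27.6 kcal/mol.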